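We put the step on the board: `C[C:4](C)=[CH:10]F.Fc1c(F)c(F)c([C:2](=[O:6])[O:9][OH:3])c(F)c1F>>C[C:4]1(C)[C@@H:10](F)[O:3]1.Fc1c(F)c(F)c([C:2]([OH:6])=[O:9])c(F)c1F`. On the left, C4 carries two methyl groups and C10 carries a hydrogen and a fluorine, and a double bond joins these two carbons. In the other molecule the carbonyl carbon C2 stands on a ring with five fluorines and also carries O6 and O9. O9 is joined to O3, and O3 holds H3.

The step drawn here, read from left to right, is an epoxidation of an alkene by a peracid (the Prilezhaev reaction).

Now we read across the arrow. C4-O3 forms and C10-O3 forms. O3-O9 breaks, O3-H3 breaks, and H3-O6 forms. C4-C10 drops to a single bond, C2-O6 drops to a single bond, and O9-C2 rises to a double bond.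

How high is the saddle point between these two sides? And how far does that number differ from level to level while the structures stay put?

The saddle point and the minima on both sides were optimised at B3LYP-D3(BJ)/def2-SVP, and every other level here is a single point on those geometries. For the numbers that come now, the level here is B3LYP-D3(BJ)/def2-SVP in the gas phase and the kind of energy electronic energy, save where another is named; a barrier is measured from the separated molecules. For the step itself, the calculation finds a barrier of 7.3 kcal/mol above the separated molecules, in electronic energy at B3LYP-D3(BJ)/def2-SVP in the gas phase. The overall balance is a -57.0 kcal/mol reaction energy between the separate, relaxed molecules of the two sides, in electronic energy at B3LYP-D3(BJ)/def2-SVP in the gas phase.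

We take the basis set next, with a single point at B3LYP-D3(BJ)/def2-TZVP. Here the saddle point carries a barrier of 8.4 kcal/mol above the separated molecules, in electronic energy at B3LYP-D3(BJ)/def2-TZVP//B3LYP-D3(BJ)/def2-SVP in the gas phase. The overall balance comes out as a -53.7 kcal/mol reaction energy between the separate, relaxed molecules of the two sides, in electronic energy at B3LYP-D3(BJ)/def2-TZVP//B3LYP-D3(BJ)/def2-SVP in the gas phase. Going from B3LYP-D3(BJ)/def2-SVP to B3LYP-D3(BJ)/def2-TZVP//B3LYP-D3(BJ)/def2-SVP, in electronic energy in the gas phase, raises the barrier, counted from the separated molecules, by 1.1 kcal/mol.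

Now we turn to M06-2X/def2-TZVP, again as a single point. This level yields a barrier of 21.7 kcal/mol above the separated molecules, in electronic energy at M06-2X/def2-TZVP//B3LYP-D3(BJ)/def2-SVP in the gas phase. For the two sides of the arrow we write down a -61.4 kcal/mol reaction energy between the separate, relaxed molecules of the two sides, in electronic energy at M06-2X/def2-TZVP//B3LYP-D3(BJ)/def2-SVP in the gas phase. Going from B3LYP-D3(BJ)/def2-SVP to M06-2X/def2-TZVP//B3LYP-D3(BJ)/def2-SVP, in electronic energy in the gas phase, raises the barrier, counted from the separated molecules, by 14.4 kcal/mol.

The remaining level on our board is ωB97X-D/def2-TZVP. The saddle point now stands at a barrier of 17.6 kcal/mol above the separated molecules, in electronic energy at ωB97X-D/def2-TZVP//B3LYP-D3(BJ)/def2-SVP in the gas phase. The overall balance here is a -59.2 kcal/mol reaction energy between the separate, relaxed molecules of the two sides, in electronic energy at ωB97X-D/def2-TZVP//B3LYP-D3(BJ)/def2-SVP in the gas phase. Going from B3LYP-D3(BJ)/def2-SVP to ωB97X-D/def2-TZVP//B3LYP-D3(BJ)/def2-SVP, in electronic energy in the gas phase, raises the barrier, counted from the separated molecules, by 10.3 kcal/mol.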